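The bonds to make and break go by the atom labels of this reaction: `Cc1ccc([C:1]2=[C:2](C#N)[C@H:6]3O[C@@H:5]2[CH:4]=[CH:9]3)cc1>>Cc1ccc(-[c:1]2[c:2](C#N)[cH:6]o[cH:5]2)cc1.[CH:9]#[CH:4]`. The step drawn here, read from left to right, is a retro-Diels-Alder loss of an alkyne from a 7-oxanorbornadiene to a furan.

C6-C9 breaks and C5-C4 breaks. These are the two bonds that go, and no bond forms between atoms that were unbonded in the reactant. All the remaining changes happen along bonds that are already there. C6-C2 rises to a double bond. C1-C5 rises to a double bond. C2-C1 drops to a single bond. C4-C9 rises from a double to a triple bond, and the pair C4 and C9 departs as acetylene, `C#C`. One molecule goes in and two come out, with nothing added along the way.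

The reactant, `Cc1ccc([C:1]2=[C:2](C#N)[C@@H:6]3[CH:9]=[CH:4][C@H:5]2O3)cc1`, is a bridged bicycle. Its frame is a six-membered carbon ring spanned by one oxygen atom, which gives two five-membered rings that share the oxygen and its two carbon neighbours. Those two neighbours are the bridgeheads C5 and C6, and each carries one hydrogen. C5 is also bonded to C1 and C4, and C6 to C2 and C9. C1 and C2 are joined by a double bond, and C4 and C9 by another, so one carbon-carbon double bond runs on each side between the bridgeheads.

The groups all sit on one of those two bridges. C1 carries the tolyl group, a benzene ring with a methyl group para to the point of attachment. C2 carries the cyano group. C4 and C9 each carry one hydrogen and nothing else. The bridge that departs bears hydrogens alone, and the bridge that stays bears both groups. The two breaking bonds also differ as drawn: C6-C9 belongs to the bridgehead beside the cyano-bearing C2, and C5-C4 to the bridgehead beside the tolyl-bearing C1.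

The product furan, `Cc1ccc(-[c:1]2[cH:5]o[cH:6][c:2]2C#N)cc1`, is a five-membered ring. Going round it, its atoms are the oxygen, C5, C1, C2 and C6. C1 still carries the tolyl group and C2 the cyano group, on neighbouring ring carbons, and C5 and C6 each keep their hydrogen on either side of the oxygen.

How far have C6-C9 and C5-C4 come at the saddle point of this step?

A bond's progress is the share made of its change in Wiberg bond order from end to end of the path; the energies, electronic, in the gas phase, at B3LYP-D3(BJ)/def2-SVP, count from the minimum at the reactant end of the path. The barrier comes to 40.1 kcal/mol, the reaction energy to +15.4 kcal/mol. The saddle point in numbers: C6-C9 2.15 Å (bond order 0.39) and C5-C4 2.19 Å (bond order 0.37). 61%: so far, on the mean, the two breaking bonds have come at the saddle point; over 181 steps of the class, computed alike, the median is 60%, and the middle eight tenths run from 59% to 63%: this step lies inside that span. Up to a reaction energy of +11.1 kcal/mol, their median, these steps make up the less uphill half, with saddle points at a median of 60%; the other half at 61%: within a point of each other: in this class the two halves do not part; this step is of the more uphill half. Taken class by class, 116 classes computed alike: the classes' saddle points lie at a median of 27% in the third with the most downhill median reaction energies (-107.7 kcal/mol to -31.9 kcal/mol), 40% in the middle third, 51% in the third at the uphill end (-6.0 kcal/mol to +37.8 kcal/mol); this step's class, at +11.1 kcal/mol, belongs to the last third; for related steps textbooks know this direction, the more downhill the earlier the saddle point, as the Hammond postulate. Within 3 points of the median of this step's class: there lie eight of ten or more of its steps, and so much a next step of the class has to allow for.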